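`CC/[CH:1]=[CH:9]/[C:5](C)=[CH2:2].C[C:7]#[C:3]C#N>>CC[C@@H:1]1[CH:9]=[C:5](C)[CH2:2][C:3](C#N)=[C:7]1C`

`C[C:5](=[CH2:2])/[CH:9]=[CH:1]/Cl.C[C:7]#[C:3]C#N>>C[C:5]1=[CH:9][C@@H:1](Cl)[C:7](C)=[C:3](C#N)[CH2:2]1`

As drawn, from left to right, either reaction is a Diels-Alder reaction with an alkyne as the dienophile.

What stays the same in both reactions is the alkyne and the carbon skeleton of the diene. The alkyne is a four-carbon nitrile: C3-C7 is its triple bond, C7 bears a methyl group and C3 bears a cyano group. The diene is the chain of C1, C9, C5 and C2, with double bonds C9-C1 and C2-C5, a methyl group on C5 and a methylene end at C2. In both reactions two bonds form, C2-C3 and C1-C7, and no bond is drawn as breaking. C5-C9 rises to a double bond, C2-C5 and C9-C1 each drop to a single bond, and the triple bond C3-C7 becomes a double bond. The one group that is changed stands on C1, the diene terminus that gains the new bond to C7: the ethyl member carries an ethyl group there, the chloro member a chlorine atom. The group is thus bonded directly to a reacting atom. The product of each member is a six-membered ring of C1, C9, C5, C2, C3 and C7, in which C1 is a ring carbon bearing one hydrogen and the changed group.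

Every barrier below is an electronic energy in the gas phase; the two barriers have the same kind of zero: the separated molecules; one set of geometries, from B3LYP-D3(BJ)/def2-SVP, serves both levels; which barrier is the lower is said only for gaps over 1.0 kcal/mol.

The ethyl member's barrier stands at 18.5 kcal/mol and the chloro member's at 17.4 kcal/mol at B3LYP-D3(BJ)/def2-SVP: the chloro member has the lower barrier, by 1.1 kcal/mol.

At ωB97M-V/def2-TZVP the barrier is 23.7 kcal/mol for the ethyl member and 23.2 kcal/mol for the chloro member: 0.5 kcal/mol apart, and so too close to call.

The change from B3LYP-D3(BJ)/def2-SVP to ωB97M-V/def2-TZVP moves the ethyl member's barrier by +5.2 kcal/mol and the chloro member's by +5.8 kcal/mol; with its sign, as the chloro member's barrier less the ethyl member's, the gap reads -1.1 kcal/mol and then -0.5 kcal/mol: a move of 0.6 kcal/mol.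

With 215 pairs of 239 reactions of this class counted, the same change of level moves a barrier by 5.9 kcal/mol in the median and a pair's gap by 0.5 kcal/mol, sizes without sign; eight of ten gaps move by 1.0 kcal/mol or less; taken over the 138 pairs whose gap is called at B3LYP-D3(BJ)/def2-SVP: the same order at ωB97M-V/def2-TZVP in 113, the other order in 1, too close to call in 24; the class's count takes in this pair too.

As for a further pair of this class, what the gap is at B3LYP-D3(BJ)/def2-SVP serves as the estimate at ωB97M-V/def2-TZVP, and eight of ten stay within 1.0 kcal/mol of that; a single barrier is another matter: its median move, 5.9 kcal/mol, is at least twice the gap's, 0.5 kcal/mol; none of these numbers says how accurate either level is.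

With 0.6 kcal/mol, the move of this pair's gap lies within the allowance of 1.0 kcal/mol; the chloro member has the lower barrier at B3LYP-D3(BJ)/def2-SVP; at ωB97M-V/def2-TZVP the two are too close to call.

How often such an estimate holds was counted on some computed cases of the class; for further cases it may hold less often.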